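Start with what is drawn. The reactant `C[C@@H:3]1C[C:7](N)=[C:4](O)[C:5]1=[O:9]` is a five-membered ring. C3 carries a methyl group and is bonded to the carbonyl carbon C5, whose oxygen is O9. Next to C5 sits C4 with a hydroxyl group, and C4 is double-bonded to C7, which carries the amino group. A methylene carbon links C7 back to C3 and completes the ring. The product `C[C@@H:3]1C[C@@:7]1(N)[C:4](O)=[C:5]=[O:9]` keeps C3, that methylene carbon and C7, now as a three-membered ring, and hangs a chain of C4, C5 and O9 from C7.

Two bonds account for the change of skeleton. C3-C5 breaks, and C3-C7 forms. In the drawing C4-C7 drops to a single bond and C4-C5 rises to a double bond. The reacting atoms C3, C5, C4 and C7 make up a ring of four atoms at the transition state.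

What would one expect from the structures alone? The forecaster reasoned that the carbonyl group at C5 would let the old bond to C3 loosen, since the electrons left at C5 should be taken up into the new double bond to C4. It therefore expected C3-C5 to change before C3-C7, with the new bond tightening only as C3 swings across. The forecaster pictured this as one continuous motion, and it expected no pause and no hidden intermediate. The forecaster judged the product to be much less stable than the conjugated ring, so the transition state should come late. The forecaster argued that the barrier should be very large, because the product should lie high and C3 would have to travel a long way.

Now the path itself, from the reactant end. Two conventions come up front: barriers are counted from the minimum at the reactant end of the path; unless something else is named they are given in electronic energy, in the gas phase, at B3LYP-D3(BJ)/def2-SVP, and bond orders are Wiberg bond orders in the IAO basis.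

The thing to look at near the start of the stretch is the pair of distances from C3, one to C5 and one to C7. The calculation finds that at 2% of the stretch of the path in which the bonds change the electronic energy at B3LYP-D3(BJ)/def2-SVP in the gas phase is 44.8 kcal/mol above the minimum at the reactant end of the path, with C3-C7 at 2.22 Å (bond order 0.03), C3-C5 at 1.68 Å (0.87).

The next place to look at the same two distances is the top of the profile. There, at 59% of that stretch the energy is 81.9 kcal/mol, with C3-C7 at 1.92 Å (bond order 0.46), C3-C5 at 2.29 Å (0.26). That top corresponds to an 81.9 kcal/mol barrier in electronic energy above the minimum at the reactant end of the path at B3LYP-D3(BJ)/def2-SVP in the gas phase. A single-point energy on the same geometry gives an 83.7 kcal/mol barrier in electronic energy above the minimum at the reactant end of the path at ωB97M-V/def2-TZVP//B3LYP-D3(BJ)/def2-SVP in the gas phase.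

On the height: the blind forecast of 56.0 kcal/mol for the barrier in electronic energy above the minimum at the reactant end of the path at B3LYP-D3(BJ)/def2-SVP in the gas phase came out 25.9 kcal/mol too low.

On the position of the top: the blind forecast that the transition state would be late holds: judged by how far the bond changes have come, the transition state is late.

On the course of the path: the forecast that the path would run in one stage holds: along the path the bonds change in one stage.

On the sequence of the two bonds at C3: the forecast that C3-C5 would change before C3-C7 along the path has the numbers leaning its way: they put C3-C5 ahead, though not by enough on every measure for a firm call.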